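`CC[S:6]C.Fc1cc(F)cc([C:9](=[O:2])[O:7][OH:3])c1`

S6 in `CCSC` carries two groups and nothing else: a methyl group and an ethyl group, each joined to it through carbon. As drawn, this sulfur has no oxygen on it and no formal charge, and neither of its two groups holds a heteroatom or a multiple bond. The partner, `Fc1cc(F)cc([C:9](=[O:2])[O:7][OH:3])c1`, is a perbenzoic acid. C9 is its carbonyl carbon, double-bonded to O2, single-bonded to O7 and joined directly to a benzene ring. That ring bears two fluorine atoms, each meta to the ring carbon that holds C9, so both ring carbons next to that position carry hydrogen. From C9 the chain runs on to O7, then to O3, and ends at H3. O7 is therefore the inner peroxide oxygen, and O3 is the outer one, with H3 as its only other neighbour.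

The reaction as drawn is `CC[S:6]C.Fc1cc(F)cc([C:9](=[O:2])[O:7][OH:3])c1>>CC[S@:6](C)=[O:3].Fc1cc(F)cc([C:9]([OH:2])=[O:7])c1`.

As drawn, from left to right, this step is an oxidation of a sulfide or thiophene at sulfur by a peracid.

Start at the sulfur. The S6-O3 bond forms, and the product `CC[S@:6](C)=[O:3]` is a sulfoxide, with the methyl and ethyl groups still on S6 and O3 drawn double-bonded to it. O3 has to give up both of its old neighbours to end up that way. The O3-O7 bond breaks, which removes the peroxide link, and the O3-H3 bond breaks as well. H3 does not leave the pair of molecules: the H3-O2 bond forms, so the hydrogen ends on the oxygen that was the carbonyl oxygen of the peracid. At C9 the two oxygens swap roles. The C9-O2 bond drops to a single bond, and the O7-C9 bond rises to a double bond. The second product, `[O:7]=[C:9]([OH:2])c1cc(F)cc(F)c1`, is thus a carboxylic acid in which O7 is the carbonyl oxygen and O2 the hydroxyl oxygen. The count for the step is two bonds formed and two broken, with two more changing their order at C9. The fluorinated ring and the groups on sulfur come through unchanged. All of this belongs to the same step, and the four forming and breaking bonds are S6-O3, H3-O2, O3-H3 and O3-O7.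

Energies are electronic, at B3LYP-D3(BJ)/def2-SVP in the gas phase, counted from the complex of the two partners; how far a bond has come means the share made of its change in Wiberg bond order between the path's two ends. 12.6 kcal/mol up to the saddle point, -44.2 kcal/mol from end to end of the path. The saddle point in numbers: S6-O3 2.21 Å (bond order 0.41), H3-O2 1.73 Å (bond order 0.12), O3-H3 1.00 Å (bond order 0.74) and O3-O7 1.78 Å (bond order 0.55). The 74 steps of its class, computed alike, have a median of 26% for how far the four forming and breaking bonds have come at the saddle point, and eight of ten lie between 22% and 32%; here it is 23% on the mean: this step lies at the lower edge of that span, within a point of its end. Up to a reaction energy of -41.7 kcal/mol, their median, these steps make up the more downhill half, with saddle points at a median of 24%; the other half at 28%: in this class the bonds have come less far at the saddle points of the more downhill steps; this step is of the more downhill half. Three classes, computed alike and ordered by their median reaction energies, each with that median and, behind it, the median of how far the bonds have come at its saddle points: this step's own class, 74 steps: -41.7 kcal/mol, 26%; 674 steps of the kind a 1,3-dipolar cycloaddition of a diazo compound to an alkene: -23.3 kcal/mol, 34%; 34 steps of the kind a [2,3]-sigmatropic rearrangement of a propargylic sulfenate to an allenyl sulfoxide: +4.2 kcal/mol, 50%. Eight of ten or more of the steps of this step's class keep within 6 points of its median; allow for as much on a next step of the class; less far the more downhill that next step is. The def2-SVP basis is too small for the bonds of oxidised sulfur. This step's reaction energy is better taken from ωB97M-V/def2-TZVP, which on the same geometries gives -55.0 kcal/mol. At ωB97M-V/def2-TZVP the median reaction energy for this step's class would be about -52 kcal/mol in place of -41.7 kcal/mol. At ωB97M-V/def2-TZVP the median reaction energy for the 1,3-dipolar cycloaddition of a diazo compound to an alkene would be about -31 kcal/mol in place of -23.3 kcal/mol. At ωB97M-V/def2-TZVP the median reaction energy for the [2,3]-sigmatropic rearrangement of a propargylic sulfenate to an allenyl sulfoxide would be about -4 kcal/mol in place of +4.2 kcal/mol, so over half of the steps counted for it are downhill, not uphill.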